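I start with the drawing: `Clc1c([c:9]c(C)nc1OCC)N(C(NCc1cc(C)c(-c2c(C(F)(F)F)nn(C)c2)nn1)=O)C[CH:8]=[CH2:2]>>N1(c2[c:9]([CH2:2][CH:8]C1)c(C)nc(OCC)c2Cl)C(=O)NCc1nnc(-c2cn(C)nc2C(F)(F)F)c(C)c1`. C9 is the radical carbon, a member of the pyridine ring. I note its two ring neighbours. One carries the methyl group. The other carries the urea nitrogen. Beside that second neighbour stands the ring carbon with the chlorine, and the ethoxy group sits on the next carbon round the ring. Now the urea nitrogen. It holds the allyl group: a methylene, then C8, then the terminal C2. Its other substituent is the carbonyl group, and the far side of that urea reaches a methylene on the pyridazine ring. The trifluoromethyl pyrazole sits out on that ring, away from the reacting atoms.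

In kind, the step is a closure of a six-membered ring by an aryl radical on an allyl group.

I list the changes. The C2-C9 bond forms. C2-C8 falls to a single bond. In the product, C8 carries the radical and sits inside the new ring.

Two questions now. How long is the forming bond at the transition state? How long is C2-C8 there? The saddle point has C2-C9 at 2.33 Å at the saddle and C2-C8 at 1.35 Å at the saddle. I put the other pictures beside it. The reactant has C2-C8 at 1.32 Å at the reactant end. The product has a C2-C8 distance of 1.49 Å at the product end of the path and C2-C9 at 1.51 Å at the product end.

Next I ask how high the barrier is. On energies: values are gas-phase electronic energy, measured from the reactant-side minimum. Both energies and geometries were computed with a neural network potential, OrbMol v2. The climb comes out as a barrier of 4.6 kcal/mol. Where does the step finish? The calculation puts it at a -39.1 kcal/mol reaction energy, between the two end minima. The path was traced from a single initial conformer. The potential stands in for ωB97M-V with def2-TZVPD.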